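The question is which bonds change in the step `C[S@+:8]([CH2:2][CH:3]=[CH2:6])[CH-:1]c1ccco1>>C[S:8][C@@H:1](c1ccco1)[CH2:6][CH:3]=[CH2:2]` and what barrier this step has. The bond C6-C1 has to be made and the bond C2-S8 has to be broken. The step drawn here, read from left to right, is a [2,3]-sigmatropic rearrangement of an allylic sulfonium or ammonium ylide.

In the reactant `[CH2:6]=[CH:3][CH2:2][S@@+:8](C)[CH-:1]c1ccco1`, S8 bears three carbon substituents: a methyl group, the allyl methylene carbon C2, and C1. S8 carries the formal positive charge and the neighbouring C1 carries the formal negative charge. C1 also bears one hydrogen and a furan ring, attached through the ring carbon next to the ring oxygen. The allyl unit runs from C2 through C3 to the methylene end C6, with the double bond drawn between C3 and C6. S8 is drawn as a stereocentre with a defined configuration. The reacting atoms form a chain of five, from C1 through S8, C2 and C3 to C6, and the two ends of that chain are the atoms that become bonded. The methyl group and the furan ring stand outside this chain.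

C6-C1 forms, joining the two ends of the chain. C2-S8 breaks, which detaches the allyl unit from sulfur at C2. C6-C3 drops to a single bond and C3-C2 rises to a double bond, so the double bond has shifted along the allyl unit. In the product `[CH2:2]=[CH:3][CH2:6][C@@H:1]([S:8]C)c1ccco1` the formal charges are gone: S8 is a neutral sulfide sulfur bearing the methyl group and C1. C1 is now a stereocentre bearing hydrogen, S8, the furan ring and C6, and C2 is the methylene end of a terminal alkene.

Counted from the reactant at its lowest located minimum: electronic energies, gas phase, geometries from B3LYP-D3(BJ)/def2-SVP throughout. This step's barrier reads 3.7 kcal/mol at B3LYP-D3(BJ)/def2-SVP and 12.5 kcal/mol at ωB97M-V/def2-TZVP, a move by +8.8 kcal/mol. For that change the class's median is +6.3 kcal/mol over 31 steps computed alike; eight of ten lie between +4.0 kcal/mol and +8.8 kcal/mol; this step lies at the upper edge of that span. What to allow for on a next step of this class computed alike: 2.5 kcal/mol around the barrier at B3LYP-D3(BJ)/def2-SVP with the class's median added, as in eight of ten or more of these steps. This step's own sum, 10.0 kcal/mol, misses its barrier at ωB97M-V/def2-TZVP by 2.5 kcal/mol: within the allowance; taken as it is, the barrier at B3LYP-D3(BJ)/def2-SVP misses that at ωB97M-V/def2-TZVP by 8.8 kcal/mol; this step is one of the 31 steps counted.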